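Student: Looking at `O=[N+]([O-])/[CH:3]=[CH:9]/[CH:1]=[CH2:8].C[C:6](C(=O)C(F)(F)F)=[CH2:2]>>C[C@:6]1(C(=O)C(F)(F)F)[C@H:3]([N+](=O)[O-])[CH:9]=[CH:1][CH2:8][CH2:2]1`, how do the two partners actually come together?

Tutor: Do both new bonds come along at one pace, or does one of them lead? Start from the drawing.

As drawn, from left to right, this step is a Diels-Alder reaction.

Partner A is `[CH2:8]=[CH:1]/[CH:9]=[CH:3]/[N+](=O)[O-]`, which bears C1, C3, C8 and C9, and partner B is `[CH2:2]=[C:6](C)C(=O)C(F)(F)F`, which bears C2 and C6.

The chain of partner A runs C8, C1, C9, C3, drawn with double bonds at C8-C1 and C9-C3, and C3 carries the nitro group. Partner B has its double bond at C2-C6, and C6 carries a methyl group and the trifluoroacetyl group. C8 and C2 are bare methylene ends, whereas C3 and C6 carry those groups. Two bonds form, C8-C2 and C3-C6, and a ring of six carbons closes. C8-C1, C9-C3 and C2-C6 each drop to a single bond, and C1-C9 rises to a double bond.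

Now the open questions. How long are the new bonds at the saddle point, how far has each come, and where on the path does that point lie? The transition state is exo, with the reacting atoms in a ring of six atoms. The optimised structure has lengths of 2.04 Å for C8-C2 and 2.62 Å for C3-C6 at the transition state. Compare C8-C2 at 1.54 Å at the product end of the path and C3-C6 at 1.56 Å.

The bond orders are of Wiberg's kind, in the IAO basis and the charges are IAO charges, at B3LYP-D3(BJ)/def2-SVP. With that in hand, the bond order of C8-C2 at the transition state, 0.47, is larger than that of C3-C6, 0.19. In terms of progress, C8-C2 has made 47% of its change in bond order at the transition state, and C3-C6 has made 20% of its change in bond order. Along the path C3-C6 lags behind C8-C2.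

What of the drawn double bonds? Partner A shows a C8-C1 bond order of 1.43 at the transition state and a C9-C3 bond order of 1.52.

Does the path split into separate stages for the two new bonds? Along the path the bonds change in one stage. The saddle point is early, and on average the two forming bonds stand at 33% of their change in bond order at the transition state.

Which partner hands charge to the other? In the calculation, partner A has given up 0.03 e of charge at the transition state, and partner B has taken up 0.03 e of charge at the transition state. On the orbital side, the gap from the HOMO of partner A to the LUMO of partner B at B3LYP-D3(BJ)/def2-SVP, 5.1 eV, and the gap from the HOMO of partner B to the LUMO of partner A at B3LYP-D3(BJ)/def2-SVP, 4.9 eV, are about the same.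

How high is the climb? Unless the sentence names something else, read every energy as electronic energy at ωB97M-V/def2-TZVP on geometries from B3LYP-D3(BJ)/def2-SVP in the gas phase and every barrier as measured from the separated molecules. The calculation gives an 18.0 kcal/mol barrier in electronic energy above the separated molecules at ωB97M-V/def2-TZVP//B3LYP-D3(BJ)/def2-SVP in the gas phase.

What does it cost to bend each partner into shape? The 17.4 kcal/mol of electronic energy to distort partner A, the 11.8 kcal/mol of electronic energy to distort partner B and the electronic interaction energy of -20.1 kcal/mol between them add up to the barrier of 9.1 kcal/mol in electronic energy above the separated molecules at B3LYP-D3(BJ)/def2-SVP in the gas phase.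

And where does the step end? It closes with a -43.6 kcal/mol reaction energy in electronic energy between the separate, relaxed molecules of the two sides at ωB97M-V/def2-TZVP//B3LYP-D3(BJ)/def2-SVP in the gas phase.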